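You asked what this manganese hydride does to the ketone beside it, and the answer begins with the groups next to the metal, shown here in the whole step: `Cc1cc([C:5](CSc2nnnn2C2CC2)=[O:4])c(C)n1C1CC1.[MnH:3]<-1<-2(<-[C-]#[O+])(<-[P:8](C)(CC[NH:1]2CC[P:6]1(C)C)C)<-[C-]#[O+]>>Cc1cc([C@H:5](CSc2nnnn2C2CC2)[O-:4])c(C)n1C1CC1.[Mn+:3]<-1<-2(<-[C-]#[O+])(<-[P:6](C)(C)CC[NH:1]1CC[P:8]2(C)C)<-[C-]#[O+]`. At the start Mn3 bears two carbon monoxide ligands and an amine pincer with two dimethylphosphino arms. The hydride H3 sits on Mn3 as well, and the pincer nitrogen N1 carries the proton H1. The partner is a ketone with oxygen O4: its carbonyl carbon C5 bears a pyrrole ring with methyl groups and a cyclopropyl group on nitrogen, and on its other side a methylene group that ends in a cyclopropyl tetrazole thioether. The two drawn molecules lie together as a single complex at the start. This is a single step of the cycle, from a complex taken as formed. Now watch H3, the atom on the move. The change drawn is a hydride transfer from manganese to a carbonyl carbon, which gives an ion pair. By the drawing, C5-H3 forms, and Mn3-H3 breaks. Both geometries and energies rest on the neural network potential OrbMol v2. The complex was taken as a singlet at all three points.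

The forecaster had the structures, the type of step, the method and a remark on the start, and no number. The forecaster reasoned that the small, strongly donating phosphino arms pushed electron density onto the metal and made H3 quite hydridic, and that the carbon monoxide opposite H3 loosened it further. It judged that H1 could hydrogen-bond to O4, activating the carbonyl as H3 moved and holding the developing alkoxide near the cation. It expected C5 to be only moderately electrophilic, with the electron-rich pyrrole ring feeding into the carbonyl and raising the barrier, the sulfur-bearing methylene helping a little, and the small arms leaving the approach to H3 open. It reasoned that separating charge in the gas phase was costly, and that the tight contact between O4 and H1, with the attraction within the pair, recovered much of that cost. It counted the unsaturated metal cation and the ketone's lost conjugation against the product, and it judged the step moderately uphill. It placed the barrier only a short way above that product, which made the transition state fairly late, with H3 well on its way to C5 and stretched away from Mn3.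

Now turn from the forecast to the calculation. OrbMol v2 approximates ωB97M-V/def2-TZVPD; a small network trained at that level on similar steps corrected the electronic energies. Zero-point energy is missing from the electronic energies, while a hydrogen moves in this step. The measure is gas-phase electronic energy, from the starting minimum. The step has to climb an 11.4 kcal/mol barrier. One conformer and arrangement of the partners was followed, and a lower one is not ruled out. On the barrier the forecaster said 14.0 kcal/mol, which is 2.6 kcal/mol too high. The second minimum sits 7.6 kcal/mol above the first. That leaves 3.8 kcal/mol for the reverse step. On the end minus the start the forecaster named 9.0 kcal/mol, which is 1.4 kcal/mol too high.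

Follow the moving hydrogen between its old and new partners. C5-H3 is 1.62 Å at the saddle, and for C5-H3 in the transition state the guess was 1.55 Å, 0.07 Å too short. Mn3-H3 is 1.72 Å at the transition state, and the guess for Mn3-H3 in the transition state, 1.76 Å, proved 0.04 Å too long. The angle Mn3-H3-C5 is 151° at the saddle point. The ketone oxygen and its neighbours come next. O4-C5 stands at 1.25 Å at the saddle, and O4···H1 is 1.79 Å in the transition state. N1-H1 is 1.03 Å at the saddle. Then take the pincer atoms on the metal. Mn3-N1 reads 2.14 Å at the saddle, and Mn3-P6 is 2.28 Å in the transition state. At the transition state Mn3-P8 is 2.25 Å. Last, look at where the step finishes. At the end H3 still bridges to Mn3, though no bond is drawn. H1 stays on N1, and at the end it holds O4 in an ion pair, and its own move was not followed. No bond lengths are given for the start and the end, as too few were checked.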